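The problem as set: take `C[C:3](=O)[CH:4](C)C.N[N:5]=[CH2:2]>>C[C:3](=O)[N:5](N)[CH2:2][CH:4](C)C` and give the barrier and the reaction energy. I also want to know what the saddle point looks like.

The energies are electronic energies at B3LYP-D3/TZVP in the gas phase, each side as the set optimised it, each molecule on its own: the energies and the saddle point come from the RGD1 data set, which assigned the saddle point to this reaction with a trained classifier and reports no path followed from it at a DFT level. Ours are the bond orders (Wiberg, IAO basis) and the IAO charges, at B3LYP-D3(BJ)/def2-SVP on the set's geometries.

I read the structures before anything else. The ketone `C[C:3](=O)[CH:4](C)C` holds C3 as its carbonyl carbon and C4 as the carbon that bears two methyl groups. The hydrazone `[CH2:2]=[N:5]N` holds C2 as its methylene end and N5 as the nitrogen that bears the amino group. In the product `C[C:3](=O)[N:5](N)[CH2:2][CH:4](C)C` the C2-N5 unit sits between C3 and C4. So I commit: C4-C3 breaks, C4-C2 forms, C3-N5 forms. The reacting atoms form a ring of four atoms at the transition state.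

How high should that be? The forecaster reasoned that a four-centre exchange between a sigma bond and a double bond is orbitally awkward, so it expected a very high barrier. The forecaster thought that the carbonyl group and the amino group would help only modestly. It reasoned that a strongly exothermic reaction should pull the barrier down somewhat. The forecaster pictured C4-C3 as stretched but not yet broken, and it expected C4-C2 to be still long.

Now the numbers. For the climb the calculation gives a 71.6 kcal/mol barrier above the separate reactants. On that height: the blind forecast of 58.0 kcal/mol for the barrier came out 13.6 kcal/mol too low. The product side comes out with a -26.8 kcal/mol reaction energy. The way back then faces a reverse barrier of 98.4 kcal/mol above the product.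

Next the geometry. The optimised saddle point has C4-C2 at 2.31 Å and C3-N5 at 1.83 Å and C4-C3 at 2.11 Å at the transition state. The forecast of 2.15 Å for C4-C2 came out 0.16 Å too short. For the breaking bond, the forecast of 2.05 Å for C4-C3 came out 0.06 Å too short, which counts as a hit. On the shares of change: C4-C3 has made 59% of its change in bond order, and C4-C2 has made 28% of its change in bond order. C4-C3 is further along than C4-C2 at the transition state.

Answer: a barrier of 71.6 kcal/mol above the separate reactants at B3LYP-D3/TZVP; a reaction energy of -26.8 kcal/mol at B3LYP-D3/TZVP.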